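`C[C:5](=O)[CH2:6]/[C:3](C)=[CH:2]\N`

As someone who makes molecules, I start with what sits where. C5 is a ketone carbon carrying a methyl group, and it hangs on the methylene carbon C6. C6 is joined to C3, which bears a second methyl group and a double bond to C2, and C2 carries the amino group and one hydrogen. The reaction as drawn is `C[C:5](=O)[CH2:6]/[C:3](C)=[CH:2]\N>>C[C:5](=O)[CH:2](N)[C:3](C)=[CH2:6]`.

Read the two sides against each other and the acetyl group has moved from C6 to C2. C5-C2 is the new bond and C6-C5 breaks. C3-C2 drops to a single bond, and C6-C3 rises to a double bond. The amino group stays on C2, and C3 keeps its methyl group. At the saddle point the reacting atoms form a ring of four atoms.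

That saddle point and the minima on both sides were optimised at B3LYP-D3(BJ)/def2-SVP. The other levels here are B3LYP/def2-SVP, M06-2X/def2-TZVP and ωB97M-V/def2-TZVP, each a single point on those geometries. How high is the barrier for this move? And how far does that number shift from one level to the next, and in which direction?

For all that follows, the level is B3LYP-D3(BJ)/def2-SVP in the gas phase and the energies are given in electronic energy, unless something else is named; a barrier is counted from the minimum at the reactant end of the path. I take the three single points one at a time, in the order just named.

For the first, going from B3LYP-D3(BJ)/def2-SVP to B3LYP/def2-SVP//B3LYP-D3(BJ)/def2-SVP, in electronic energy in the gas phase, raises the barrier, counted from the minimum at the reactant end of the path, by 1.5 kcal/mol.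

For the second, going from B3LYP-D3(BJ)/def2-SVP to M06-2X/def2-TZVP//B3LYP-D3(BJ)/def2-SVP, in electronic energy in the gas phase, moves the barrier, counted from the minimum at the reactant end of the path, by 0.3 kcal/mol, which counts as about the same.

And for the third, going from B3LYP-D3(BJ)/def2-SVP to ωB97M-V/def2-TZVP//B3LYP-D3(BJ)/def2-SVP, in electronic energy in the gas phase, raises the barrier, counted from the minimum at the reactant end of the path, by 2.1 kcal/mol.

Those are differences only. Whenever I read a barrier in a paper, I want the level beside it, so where do the barriers themselves stand?

Moving the acetyl group across the ring of the saddle point costs a 66.8 kcal/mol barrier in electronic energy above the minimum at the reactant end of the path at B3LYP-D3(BJ)/def2-SVP in the gas phase. Next in the same order comes a 68.3 kcal/mol barrier in electronic energy above the minimum at the reactant end of the path at B3LYP/def2-SVP//B3LYP-D3(BJ)/def2-SVP in the gas phase. Then there is a 67.0 kcal/mol barrier in electronic energy above the minimum at the reactant end of the path at M06-2X/def2-TZVP//B3LYP-D3(BJ)/def2-SVP in the gas phase. The set closes with a 68.9 kcal/mol barrier in electronic energy above the minimum at the reactant end of the path at ωB97M-V/def2-TZVP//B3LYP-D3(BJ)/def2-SVP in the gas phase.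

What about the two ends of the path? The product has its double bond out at the methylene end, and the acetyl and amino groups share C2. How does that structure stand against the reactant? The calculation has a reaction energy of 9.4 kcal/mol in electronic energy between the minima at the two ends of the path at B3LYP-D3(BJ)/def2-SVP in the gas phase. Next comes a reaction energy of 9.6 kcal/mol in electronic energy between the minima at the two ends of the path at B3LYP/def2-SVP//B3LYP-D3(BJ)/def2-SVP in the gas phase. The third entry is a reaction energy of 7.0 kcal/mol in electronic energy between the minima at the two ends of the path at M06-2X/def2-TZVP//B3LYP-D3(BJ)/def2-SVP in the gas phase. The pair closes with a reaction energy of 6.4 kcal/mol in electronic energy between the minima at the two ends of the path at ωB97M-V/def2-TZVP//B3LYP-D3(BJ)/def2-SVP in the gas phase.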